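Which bonds have to be broken and made when `N#CC[C@:3]1([F:2])[N:7]=[N:4]1>>N#CC[C:3][F:2].[N:7]#[N:4]` is read from left to right, and what stands on each side? The step drawn here, read from left to right, is a loss of dinitrogen from a diazirine to a carbene. The bonds to break are C3-N7 and C3-N4; the set of bonds to make is empty, N7 and N4 being joined on both sides. On the left stands one molecule, `N#CC[C:3]1([F:2])[N:7]=[N:4]1`: a three-membered ring of C3, N7 and N4, with a double bond between N7 and N4. C3 is the one carbon of the ring, and it carries the fluorine F2 and a cyanomethyl group, a methylene carbon joined to a cyano group. On the right stand two molecules. The first is the carbene `N#CC[C:3][F:2]`, with C3 as its carbene carbon, drawn with two bonds. The second is dinitrogen, `[N:7]#[N:4]`, in which N7 and N4 are drawn with a triple bond. Energies, geometries and harmonic frequencies alike come from B3LYP-D3(BJ)/def2-SVP, gas phase; throughout this class one molecule becomes two; a reaction energy here is the product side's energy less the reactant side's, taken between the separate, relaxed molecules of the two sides. This step's reaction energy: 12.1 kcal/mol in electronic energy, 7.8 kcal/mol with zero-point energy; the correction is -4.3 kcal/mol. Zero-point energy is what vibrations hold even at absolute zero; one molecule ends as two, so some vibrations have turned into free motion, and the product side holds less zero-point energy. Leaving the class aside and counting all 8,144 computed steps in which one molecule becomes two, none larger than 24 non-hydrogen atoms, -3.8 kcal/mol is the median correction, and from -5.0 kcal/mol to -2.4 kcal/mol lie four in five; without a class to go by, the estimate is the electronic reaction energy less 3.8 kcal/mol, give or take 1.4 kcal/mol. For the 107 steps counted in this class alone the correction has a median of -4.1 kcal/mol and spans -4.4 kcal/mol to -3.2 kcal/mol in four cases of five; this step's own correction lies inside that range. For a further step of the class: take 4.1 kcal/mol off its electronic reaction energy to obtain the one with zero-point energy; margin 0.9 kcal/mol, that range's farthest reach from its median; what the margin covers is the correction's spread, not the error of a reaction energy. On this step, by the count of molecules alone, 12.1 kcal/mol less 3.8 kcal/mol gives 8.3 kcal/mol, 0.5 kcal/mol from the computed 7.8 kcal/mol: inside the count's margin of 1.4 kcal/mol. Worked with the class's median, 12.1 kcal/mol less 4.1 kcal/mol comes to 8.0 kcal/mol, 0.2 kcal/mol from the computed 7.8 kcal/mol, inside the class's margin of 0.9 kcal/mol; the nearer estimate is the class's. On the same geometries the more reliable ωB97M-V/def2-TZVP gives this step an electronic reaction energy of +5.9 kcal/mol.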